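As a synthetic chemist, I start with what sits on and next to the reacting atoms in `C1C[C:8](=[CH2:7])[C:2]1=[CH2:5].c1cc(C[CH:4]=[O:6])co1>>c1cc(C[C@@H:4]2[CH2:5][C:2]3=[C:8](CC3)[CH2:7][O:6]2)co1`. The hydrocarbon partner is a four-membered carbon ring with two exocyclic methylene groups on neighbouring ring carbons. C5 is double-bonded to C2, C7 is double-bonded to C8, and a single bond joins C2 and C8. The two remaining ring carbons are plain methylene groups. The other partner is an aldehyde: C4 carries O6 and one hydrogen, and a methylene group links C4 to a furan ring.

Comparing the two sides, I can see that two bonds form, C5-C4 and C7-O6. C2-C8 rises to a double bond, while C5-C2, C8-C7 and C4-O6 each drop to a single bond. A six-membered ring containing O6 closes in the product, and it shares C2 and C8 with the four-membered ring. The furan ring and the methylene group that carries it stay as drawn. The step drawn here, read from left to right, is a hetero-Diels-Alder reaction of a diene with a heterodienophile.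

At the saddle point, the reacting atoms form a ring of six atoms, and the shape is endo. That saddle point and the minima on both sides were optimised at B3LYP-D3(BJ)/def2-SVP, and every other level here is a single point on those geometries. A barrier handed to me is always a barrier at some level. So which way does the number shift at each other level, and by how much? Unless something else is named, barriers are counted from the separated molecules and given in electronic energy, in the gas phase, at B3LYP-D3(BJ)/def2-SVP.

The first case is a change of basis set alone: from B3LYP-D3(BJ)/def2-SVP to B3LYP-D3(BJ)/6-31G(d)//B3LYP-D3(BJ)/def2-SVP the barrier, counted from the separated molecules, moves by 0.8 kcal/mol: the two values count as about the same; both barriers are in electronic energy in the gas phase. The second is again a change of basis set alone: from B3LYP-D3(BJ)/def2-SVP to B3LYP-D3(BJ)/def2-TZVP//B3LYP-D3(BJ)/def2-SVP the barrier, counted from the separated molecules, rises by 4.2 kcal/mol; both barriers are in electronic energy in the gas phase. The remaining two levels change both the functional and the basis set. Here is the third case: from B3LYP-D3(BJ)/def2-SVP to ωB97M-V/def2-TZVP//B3LYP-D3(BJ)/def2-SVP the barrier, counted from the separated molecules, rises by 5.8 kcal/mol; both barriers are in electronic energy in the gas phase. The fourth case completes the set: from B3LYP-D3(BJ)/def2-SVP to ωB97X-D/6-311+G(d,p)//B3LYP-D3(BJ)/def2-SVP the barrier, counted from the separated molecules, rises by 4.6 kcal/mol; both barriers are in electronic energy in the gas phase.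

How high, then, are the barriers themselves? On the geometries optimised at B3LYP-D3(BJ)/def2-SVP, the saddle point's and those of the minima on both sides, the barrier in electronic energy above the separated molecules in the gas phase comes to 19.1 kcal/mol at B3LYP-D3(BJ)/def2-SVP, 18.3 kcal/mol at B3LYP-D3(BJ)/6-31G(d), 23.3 kcal/mol at B3LYP-D3(BJ)/def2-TZVP, 24.9 kcal/mol at ωB97M-V/def2-TZVP and 23.7 kcal/mol at ωB97X-D/6-311+G(d,p).

What about the other end of the path, the product against the starting molecules? The geometry's own level gives a -23.0 kcal/mol reaction energy between the separate, relaxed molecules of the two sides, in electronic energy at B3LYP-D3(BJ)/def2-SVP in the gas phase. Taking the levels in the same order, the next one gives a -23.3 kcal/mol reaction energy between the separate, relaxed molecules of the two sides, in electronic energy at B3LYP-D3(BJ)/6-31G(d)//B3LYP-D3(BJ)/def2-SVP in the gas phase. After it comes a -16.2 kcal/mol reaction energy between the separate, relaxed molecules of the two sides, in electronic energy at B3LYP-D3(BJ)/def2-TZVP//B3LYP-D3(BJ)/def2-SVP in the gas phase. The two remaining levels give a -24.4 kcal/mol reaction energy between the separate, relaxed molecules of the two sides, in electronic energy at ωB97M-V/def2-TZVP//B3LYP-D3(BJ)/def2-SVP in the gas phase and a -23.5 kcal/mol reaction energy between the separate, relaxed molecules of the two sides, in electronic energy at ωB97X-D/6-311+G(d,p)//B3LYP-D3(BJ)/def2-SVP in the gas phase.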